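`[Cu:5]<-1(<-[C:3]2N(C=CN2C(C)C)C(C)C)([B:4]2OC(C)(C(C)(C)O2)C)<-[CH:2](C(=O)OC[C@@H](CBr)Br)=[CH2:1]1`

A: Which groups sit next to Cu5 in this copper boryl complex of a dibromopropyl acrylate, `[Cu:5]<-1(<-[C:3]2N(C=CN2C(C)C)C(C)C)([B:4]2OC(C)(C(C)(C)O2)C)<-[CH:2](C(=O)OC[C@@H](CBr)Br)=[CH2:1]1>>[Cu:5](<-[C:3]1N(C(C)C)C=CN1C(C)C)[C@H:2]([CH2:1][B:4]1OC(C)(C(O1)(C)C)C)C(=O)OC[C@H](Br)CBr`?

B: An arrow shows a ligand atom that lends electrons to the metal, and arrows from neighbouring carbons stand together for one side-on hold. At the start Cu5 carries a diisopropyl imidazolylidene carbene. B4 sits on Cu5 as well, inside its pinacol ring, and the alkene C1-C2 holds on to Cu5 by its side, with the dibromopropyl ester on C2.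

A: And what does the step do to them?

B: What happens here is the shift of a boryl group from copper to the end carbon of a bound alkene. As drawn, C1-B4 forms while Cu5-B4 and Cu5-C1 break. In the end form of the drawing, B4 sits on C1 inside the same pinacol ring, while Cu5 keeps the carbene and sits on C2, the carbon that carries the ester. The direction of addition was fixed by the drawing and not found by the calculation, and the direction with Cu5 on C1 is not part of this account. This is a single step of the cycle, from a complex taken as already formed.

A: And the method?

B: The source of both geometries and energies is OrbMol v2, which is a neural network potential; OrbMol v2 imitates ωB97M-V/def2-TZVPD, and a small network taught at this level on similar steps corrected geometries and energies alike. All three points were calculated as singlets. No other reactive group of the molecule was tested.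

A: How did the forecaster reason?

B: The forecaster had the structures, the type of step, the method and a remark on the start, but no number. The forecaster judged the carbene a strong, bulky donor that stayed on copper throughout and made the metal electron-rich, keeping the boryl group nucleophilic and strengthening back-donation into the alkene. It reasoned that the ester carbonyl lowered the acceptor orbital of the alkene and polarised it, making C1 the electrophilic end, with boron going there while copper slid onto C2. It judged the cyclic arrangement compact and easy to reach, as the empty boron orbital, only partly filled by the pinacol oxygens, could accept density from the alkene and the copper-carbon bond. It expected the well-bound side-on start to add some cost, yet reasoned that the polarised alkene and the strong boryl donor kept the barrier low. The forecaster held the dibromoalkyl tail to be remote, with only a mild inductive pull and little effect beyond small conformational changes. It expected a strongly downhill step, as a strong carbon-boron bond and a copper-carbon bond stabilised by the adjacent ester repaid the loss of the copper-boron bond and the side-on hold, even without rearrangement to an oxygen-bound enolate. It reasoned that such an early, exothermic step left the Cu5-B4 bond only modestly stretched at the saddle point.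

A: Give me the energies.

B: Counting starts at the starting minimum, with gas-phase electronic energy. The path passes over a saddle point 1.5 kcal/mol above the start. The path began from one starting conformer. Counted from the start, the final form is 30.4 kcal/mol lower. The second minimum faces a return barrier of 31.9 kcal/mol. The electronic energies hold no zero-point energy. In one direction, forward or back, the barrier lies near the error of the method.

A: Now the lengths, the metal first and then the carbon frame.

B: Cu5-B4 goes from 2.01 Å in the first minimum to 2.03 Å at the saddle point. In the first minimum Cu5-C1 is 1.97 Å, at the transition state 1.97 Å, in the second minimum 2.93 Å. Cu5-C2 passes from 2.07 Å in the first minimum to 2.06 Å at the saddle and to 1.98 Å in the second minimum. Cu5-C3 is 1.95 Å in the first minimum, 1.92 Å at the saddle and 1.93 Å in the second minimum. C2-C1 moves from 1.42 Å through 1.47 Å at the transition state to 1.54 Å. C1-B4 is 1.56 Å in the second minimum. The saddle-point length of C1-B4 is left out, as the method fixes it less well.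

A: How did the forecast fare?

B: On the barrier the forecaster said 9.0 kcal/mol, which is 7.5 kcal/mol too high. On the end minus the start the forecaster said -27.0 kcal/mol, which is 3.4 kcal/mol too high. On Cu5-B4 in the transition structure the forecaster said 2.15 Å, which is 0.12 Å too long.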